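Student: When someone quotes "the barrier" for this step, which number do they mean?

Tutor: Begin with the bonds that have to be made and broken in `C[O:8][C:5]Cc1ccc(F)cc1.C[SiH3:2]>>C[O:8][C@@H:5](Cc1ccc(F)cc1)[SiH2:2]C`: C5-Si2 forms, C5-H2 forms, and Si2-H2 breaks. As drawn, from left to right, this step is an insertion of a singlet carbene into the Si-H bond of a hydrosilane. Read the left side of the drawing. C5 carries two bonds, one to O8 and one to a methylene group that leads on to the fluorinated benzene ring. Si2 carries a methyl group and three hydrogens, and H2 is one of those three. On the right, C5 has four bonds: to O8, to the methylene carbon, to Si2 and to the former H2.

Between those two ends lies a saddle point. How high does it stand, and what happens to that height when we change the kind of energy we quote? We need a reference for the answer. Energies are given in electronic energy at ωB97M-V/def2-TZVP//B3LYP-D3(BJ)/def2-SVP in the gas phase, unless something else is named, and a barrier is counted from the complex of the two partners. On that footing the saddle point has a barrier of 4.1 kcal/mol in electronic energy above the complex of the two partners at ωB97M-V/def2-TZVP//B3LYP-D3(BJ)/def2-SVP in the gas phase.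

Now walk through the other kinds of energy, one at a time. Zero-point energy comes next, with a barrier of 4.8 kcal/mol in electronic energy with zero-point energy above the complex of the two partners at ωB97M-V/def2-TZVP//B3LYP-D3(BJ)/def2-SVP in the gas phase. Going from electronic energy to electronic energy with zero-point energy at B3LYP-D3(BJ)/def2-SVP in the gas phase moves the barrier, counted from the complex of the two partners, by 0.7 kcal/mol, which counts as about the same. For enthalpy the calculation has a barrier of 3.6 kcal/mol in enthalpy above the complex of the two partners at ωB97M-V/def2-TZVP//B3LYP-D3(BJ)/def2-SVP in the gas phase. Going from electronic energy to enthalpy at B3LYP-D3(BJ)/def2-SVP in the gas phase moves the barrier, counted from the complex of the two partners, by 0.5 kcal/mol, which counts as about the same. Next stands free energy, with a barrier of 8.0 kcal/mol in free energy (harmonic, 1 atm) above the complex of the two partners at ωB97M-V/def2-TZVP//B3LYP-D3(BJ)/def2-SVP in the gas phase. Going from electronic energy to free energy (harmonic, 1 atm) at B3LYP-D3(BJ)/def2-SVP in the gas phase raises the barrier, counted from the complex of the two partners, by 3.9 kcal/mol. The low modes get their own treatment in a barrier of 6.7 kcal/mol in free energy (low modes after Grimme, 1 atm) above the complex of the two partners at ωB97M-V/def2-TZVP//B3LYP-D3(BJ)/def2-SVP in the gas phase. Going from electronic energy to free energy (low modes after Grimme, 1 atm) at B3LYP-D3(BJ)/def2-SVP in the gas phase raises the barrier, counted from the complex of the two partners, by 2.6 kcal/mol.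

One choice remains, the standard state. A standard state fixes the reference pressure or concentration at which the free energy of each species is counted, and for dissolved species that reference is a concentration. With the harmonic treatment, this change of reference leads to a barrier of 8.0 kcal/mol in free energy (harmonic, 1 M) above the complex of the two partners at ωB97M-V/def2-TZVP//B3LYP-D3(BJ)/def2-SVP in the gas phase. Going from electronic energy to free energy (harmonic, 1 M) at B3LYP-D3(BJ)/def2-SVP in the gas phase raises the barrier, counted from the complex of the two partners, by 3.9 kcal/mol. With the low modes treated as before, the calculation has a barrier of 6.7 kcal/mol in free energy (low modes after Grimme, 1 M) above the complex of the two partners at ωB97M-V/def2-TZVP//B3LYP-D3(BJ)/def2-SVP in the gas phase. Going from electronic energy to free energy (low modes after Grimme, 1 M) at B3LYP-D3(BJ)/def2-SVP in the gas phase raises the barrier, counted from the complex of the two partners, by 2.6 kcal/mol.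

Where does the step lead? The functional used for the geometry gives a -62.5 kcal/mol reaction energy in electronic energy between the minima at the two ends of the path at B3LYP-D3(BJ)/def2-SVP in the gas phase. The step shows a -60.8 kcal/mol reaction energy in electronic energy between the minima at the two ends of the path at ωB97M-V/def2-TZVP//B3LYP-D3(BJ)/def2-SVP in the gas phase.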